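Where on its path does the saddle point of the step `N#Cc1ccc([C:5]#[N+:3][N-:6][CH:2]=[CH2:8])cc1>>N#Cc1ccc([C:5]2=[N:3][N:6]=[CH:2][CH2:8]2)cc1` lie, and where does that place the step among its like?

C5-C8 is the one bond that has to be made, and as drawn none has to be broken outright; everything else is a change of drawn bond order along the chain of atoms that runs from C5 to C8. As drawn, from left to right, this step is a 1,5-electrocyclisation of an N-vinyl nitrile imine.

Read the reactant along that chain. C5 is triply bonded to N3, N3 is singly bonded to N6, N6 is singly bonded to C2, and C2 is doubly bonded to C8. This is an open chain of five atoms, with C5 at one end and C8 at the other. N3 carries a formal positive charge and N6 a formal negative charge.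

Now read the product. The new bond C5-C8 joins the two ends of the chain. C5-N3 goes from a triple bond to a double bond as drawn. N6-C2 rises to a double bond. C2-C8 drops to a single bond. The link between N3 and N6 is drawn single on both sides. The product carries no formal charges, and it holds one five-membered ring beside its benzene ring. Going round the new ring from C5, the atoms are N3, N6, C2 and C8, and then C5 again.

The groups at the reacting atoms stay in place from one side to the other, and no hydrogen moves. C5 bears the benzene ring, and that ring carries a cyano group para to C5. The cyano group has no labelled atom, and its triple bond is drawn the same on both sides. N3 and N6 bear neither a hydrogen nor a substituent. C2 bears one hydrogen. C8 bears two hydrogens: it is the methylene end of the vinyl group, and C2 is the carbon of that group attached to N6. In the product, C8 is the one ring atom with no double bond, and it stands between C5 and C2.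

A bond's progress is the share made of its change in Wiberg bond order from end to end of the path; the energies, electronic, in the gas phase, at B3LYP-D3(BJ)/def2-SVP, count from the minimum at the reactant end of the path. The step has a barrier of 18.4 kcal/mol and a reaction energy of -37.8 kcal/mol. The saddle point has C5-C8 at 2.40 Å (bond order 0.33). The forming bond has come 28% of its way at the saddle point; the 104 steps of its class computed alike show a median of 26%, eight of ten between 25% and 28%: this step lies at the upper edge of that span, within a point of its end. Of these steps the half with a reaction energy of -39.9 kcal/mol or under has its saddle points at a median of 26%, the other half at 27%: within a point of each other: in this class the two halves do not part; this step is of the less downhill half. Three classes computed alike, in the order of their median reaction energies, each with that median and with the median of how far the bonds have come at its saddle points: this step's class, 104 steps: -39.9 kcal/mol, 26%; a 1,3-dipolar cycloaddition of a diazo compound to an imine, 53 steps: -14.6 kcal/mol, 37%; a 1,3-shift of a silyl group from nitrogen to oxygen, 90 steps: +4.7 kcal/mol, 50%. A next step of this step's class has 2 points to allow for around the class's median: eight of ten or more of its steps keep within that. With the geometries unchanged, a better level, ωB97M-V/def2-TZVP, gives this step a reaction energy of -50.6 kcal/mol. ωB97M-V/def2-TZVP also gives this step a barrier of 13.7 kcal/mol, though there it is not clearly the better level. At ωB97M-V/def2-TZVP the median reaction energy for this step's class would be about -51 kcal/mol in place of -39.9 kcal/mol.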